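`COC(=O)C[C:4](=[CH2:1])[CH2:3][N+:9](C)(C)[O-:7]`

Two methyl groups and a negatively charged oxygen, O7, sit on the positively charged nitrogen N9 of the reactant `COC(=O)C[C:4](=[CH2:1])[CH2:3][N+:9](C)(C)[O-:7]`, and the fourth group on N9 is the methylene carbon C3; the product is `COC(=O)C[C:4]([CH2:1][O:7][N:9](C)C)=[CH2:3]`. The step drawn here, read from left to right, is a [2,3]-Meisenheimer rearrangement of an allylic amine oxide. On the reactant side, C3 is joined to C4, the carbon at the centre of the allylic unit, and C4 carries a double bond to C1, a methylene end with two hydrogens and no other group on it. C4 has one more neighbour: a methylene group that separates it from the carbonyl carbon of the ester group, a methyl ester. On the product side, the new bond is C1-O7, and C1 is now a methylene carbon with O7 on one side and C4 on the other. C3-N9 is gone, and C3 is a methylene end with two hydrogens. Between these carbons, C4-C3 rises to a double bond and C1-C4 drops to a single bond. The product carries no formal charges: N9 is a neutral nitrogen with two methyl groups and O7 as its three neighbours, and O7 links it to C1. One set of geometries, optimised at B3LYP-D3(BJ)/def2-SVP, serves both levels; a reaction energy is the difference between the reactant and the product, each at its lowest located minimum; the comparison is of electronic energies in the gas phase. This step's reaction energy reads -14.8 kcal/mol at B3LYP-D3(BJ)/def2-SVP and -10.3 kcal/mol at B3LYP-D3(BJ)/def2-TZVP; the shift is +4.5 kcal/mol. For this class (91 counted steps), the median shift is +3.5 kcal/mol, with eight of ten between +2.6 kcal/mol and +4.5 kcal/mol; this step is among those counted and lies at the upper end of that span. With a further step of this class in hand, the reaction energy at B3LYP-D3(BJ)/def2-TZVP is estimated as the one at B3LYP-D3(BJ)/def2-SVP plus 3.5 kcal/mol, with a margin of 1.0 kcal/mol, that span's farthest reach from its median; that margin is on the change of level alone. For this step the rule yields -14.8 kcal/mol plus 3.5 kcal/mol, that is -11.3 kcal/mol, against -10.3 kcal/mol at B3LYP-D3(BJ)/def2-TZVP, 1.0 kcal/mol away, inside the margin; without the median shift the two values lie 4.5 kcal/mol apart.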